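Where along its path does the saddle point of this step lie, and how does that place stand among the steps of its class and beside the reaction energy?

At the reactant end of the path, before any bond has started to change, two separate molecules stand on the left of the reaction `FC(F)[C:4]#[N+:9][S-:6].CO[C:7]1=[CH:3]CCC1=O>>CO[C@:7]12C(=O)CC[C@H:3]1[S:6][N:9]=[C:4]2C(F)F`. As drawn, from left to right, this step is a 1,3-dipolar cycloaddition of a nitrile sulfide to an alkene.

One molecule, `FC(F)[C:4]#[N+:9][S-:6]`, is the nitrile sulfide: a chain of three atoms, with a triple bond between C4 and N9 as drawn, a single bond between N9 and S6, a formal positive charge on N9 and a formal negative charge on S6. C4 carries a difluoromethyl group, the one substituent on that chain. The other molecule, `CO[C:7]1=[CH:3]CCC1=O`, is the alkene: a five-membered ring that holds a ketone, with a double bond between C7 and C3. C7 carries a methoxy group and is bonded to the carbonyl carbon of the ketone. C3 carries one hydrogen and is bonded to a methylene group of the ring.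

Two bonds form. C4-C7 joins the carbon of the nitrile sulfide to the alkene carbon with the methoxy group, and S6-C3 joins the sulfur to the alkene carbon with the hydrogen. No bond breaks. C4-N9 drops to a double bond, and C7-C3 drops to a single bond. N9 and S6 stay bonded to each other.

The product, `CO[C@:7]12C(=O)CC[C@H:3]1[S:6][N:9]=[C:4]2C(F)F`, carries no formal charge on any atom as drawn. In it C7 is bonded to the methoxy oxygen, the carbonyl carbon, C3 and C4, and so bears no hydrogen. C3 keeps its hydrogen and its methylene neighbour, and is bonded to S6 as well. C4 keeps the difluoromethyl group. The ketone stands unchanged as drawn. The product has two five-membered rings that share one carbon-carbon bond.

Energies are electronic, at B3LYP-D3(BJ)/def2-SVP in the gas phase, counted from the complex of the two partners; how far a bond has come means the share made of its change in Wiberg bond order between the path's two ends. 13.9 kcal/mol up to the saddle point, -26.7 kcal/mol from end to end of the path. The saddle point has C4-C7 at 2.33 Å (bond order 0.24) and S6-C3 at 2.51 Å (bond order 0.36). At the saddle point the two forming bonds have come 32% of their way on the mean; its class, 410 steps computed alike, has a median of 27%, with eight of ten from 22% to 32%: this step lies at the upper edge of that span, within a point of its end. Of these steps the half with a reaction energy of -33.6 kcal/mol or under has its saddle points at a median of 26%, the other half at 29%: in this class the bonds have come less far at the saddle points of the more downhill steps; this step is of the less downhill half. Beside two other classes computed alike, from the most downhill on, each with its median reaction energy and the median of how far the bonds have come at its saddle points: this step's class, 410 steps: -33.6 kcal/mol, 27%; a transfer of two hydrogens from formic acid to an imine, drawn as one step, 37 steps: -17.3 kcal/mol, 50%; a Cope rearrangement, 509 steps: -2.0 kcal/mol, 49%. On a next step of this step's class allow for 5 points to either side of the class's median: eight of ten or more of its steps lie within that; less far the more downhill that next step is. This step's reaction energy is better taken from ωB97M-V/def2-TZVP, which on the same geometries gives -38.5 kcal/mol. At ωB97M-V/def2-TZVP the median reaction energy for this step's class would be about -44 kcal/mol in place of -33.6 kcal/mol.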